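`CO[C:4]1=[CH:6][C:5](=O)[C@H:9]1C>>CO/[C:4]([CH:6]=[C:5]=O)=[CH:9]\C`

`CC(=O)c1ccc([C:4]2=[CH:6][C:5](=O)[C@@H:9]2C)cc1>>CC(=O)c1ccc(/[C:4]([CH:6]=[C:5]=O)=[CH:9]\C)cc1`

Read from left to right, both reactions drawn here are of one class: each is an electrocyclic ring opening of a cyclobutenone to a vinylketene.

What stays the same in both: the ring and what happens to it. Each reactant is a four-membered carbocycle with a ketone and one ring double bond. Going round the ring by label: C4 is double-bonded to C6, C6 holds one hydrogen and is joined to the carbonyl carbon C5, C5 is joined to C9, and C9, which holds a methyl group and a hydrogen, closes the ring onto C4. One bond is cut: C5-C9 breaks. No bond forms between atoms that were apart. C5-C6 rises to a double bond, C4-C9 rises to a double bond, and C4-C6 drops to a single bond.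

What differs is the one group on C4. In the methoxy member, C4 carries a methoxy group, attached through its oxygen. In the 4-acetylphenyl member, C4 carries a benzene ring, attached through a ring carbon, with an acetyl group at the position opposite. C4 is no end of C5-C9. It sits next to C9, one of the two ends, and it is an atom of both C4-C6 and C4-C9.

Each product is an open chain: C5 holds its oxygen as a ketene end and is joined through C6 to C4, and C4 bears the varied group and is double-bonded to C9, which bears the methyl group.

Two barriers that lie 1.0 kcal/mol or less apart count as too close to call; for either member a barrier is the height above the reactant at its lowest located minimum; the geometries come from B3LYP-D3(BJ)/def2-SVP for both levels; every barrier below is an electronic energy in the gas phase.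

At B3LYP/def2-SVP one finds a barrier of 24.2 kcal/mol for the methoxy member and of 25.7 kcal/mol for the 4-acetylphenyl member: the two lie 1.5 kcal/mol apart, and the methoxy member has the lower barrier.

At B3LYP-D3(BJ)/def2-SVP the barrier is 23.8 kcal/mol for the methoxy member and 25.1 kcal/mol for the 4-acetylphenyl member, a gap of 1.3 kcal/mol with the methoxy member as the lower.

With the change of level the methoxy member's barrier moves by -0.4 kcal/mol and the 4-acetylphenyl member's by -0.6 kcal/mol; the 4-acetylphenyl member's barrier less the methoxy member's makes a gap of +1.5 kcal/mol before the change and of +1.3 kcal/mol after, a move of 0.2 kcal/mol.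

With 350 pairs of 307 reactions of this class counted, a barrier's move has a median size of 0.6 kcal/mol, a gap's move one of 0.3 kcal/mol, and eight of ten gaps move by no more than 0.7 kcal/mol; the order that is called at B3LYP/def2-SVP, in 221 pairs, stands at B3LYP-D3(BJ)/def2-SVP in 211, is turned round in none and is too close to call in 10; this pair is among those counted.

Turning to a further pair of the class, the gap at B3LYP/def2-SVP stands for the gap at B3LYP-D3(BJ)/def2-SVP, give or take 0.7 kcal/mol in eight cases of ten; against a gap's 0.3 kcal/mol, a barrier's own median move is 0.6 kcal/mol: twice as much or more; what is counted is what the change of level does to a pair's gap, not the error of either level.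

The gap of this pair moves by 0.2 kcal/mol, which lies within the 0.7 kcal/mol that covers eight cases of ten; the pair's order holds: the methoxy member has the lower barrier at B3LYP/def2-SVP and at B3LYP-D3(BJ)/def2-SVP.

How often such an estimate holds was counted on some computed cases of the class; for further cases it may hold less often.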